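Study note, one radical step: `C1(CCCCC1)c1[c:2]([CH:7]=[CH2:5])c(N)c(=O)n(C)n1.C[CH:8]C>>C1CCC(c2nn(c(c([c:2]2[CH:7][CH2:5][CH:8](C)C)N)=O)C)CC1`.

The forecaster's first thought on seeing these structures was that a nucleophilic secondary alkyl radical would attack the unsubstituted terminal carbon C5. It reasoned that the vinyl group sits on an electron-poor ring, and that the radical left on C7 would be able to delocalize into that ring. The forecaster judged that the step should be clearly exothermic since a carbon-carbon sigma bond replaces a pi bond. The forecaster concluded that the transition state should be early with a long forming bond.

For the height of the barrier, the forecaster reasoned that the ring and its carbonyl group should give a small polar benefit, and that the amino group would offset some of it. The forecaster expected the vinyl group on C2 to be twisted out of the ring plane between the cyclohexyl ring and the amino group. It reasoned that the radical at C7 would then get less delocalization into the ring at the saddle point. That should keep the barrier close to that of a simple styrene or slightly above it. The forecaster also reasoned that part of the attraction between the two partners would have to be given up, and that this would add to the value.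

Now the calculation. In kind, the step is an attack of a carbon radical on the methylene end of a vinyl arene. In the drawing, ring carbon C2 carries the vinyl group, with C7 bonded to the ring and C5 as its methylene end, and C8 is the radical carbon of the isopropyl radical. C5-C8 forms and C5-C7 drops to a single bond. The product as drawn has its unpaired electron on C7.

Barriers start from the two partners' complex, as gas-phase electronic energy. OrbMol v2 (a neural network potential) yielded both energies and geometries.

How high is the step? The calculation shows a barrier that comes to 9.8 kcal/mol. The blind forecast of 7.0 kcal/mol for the barrier ended up 2.8 kcal/mol too low. Over the whole step there is a reaction energy of -27.9 kcal/mol from start to end of the path. The barrier starts from one arrangement and conformer of the partners, and a lower one is not ruled out.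

On to the geometry. For the vinyl bond the optimised structures have C5-C7 measuring 1.33 Å in the path's first minimum, a C5-C7 distance of 1.36 Å in the transition structure and a C5-C7 distance of 1.50 Å at the product end. The link from the vinyl group to the ring has C7-C2 measuring 1.48 Å in the path's first minimum, a C7-C2 distance of 1.46 Å at the saddle and a C7-C2 distance of 1.39 Å at the product end of the path.

Then the new bond. The product has C5-C8 of length 1.54 Å in the path's last minimum, and the saddle point has C5-C8 measuring 2.31 Å at the saddle. The forecast of 2.31 Å for C5-C8 was right to the printed digit. The potential was fitted to ωB97M-V/def2-TZVPD.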